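Notes for later on one step, the substrate `c1ccc2c(/N=N/C(=O)Nc3c(cccc3C)C)c([O-])[nH]c2c1` with the chloroacetamide `CNC(CCl)=O`: `c1ccc(C)c(c1C)NC(=O)/N=N/c1[c:8]([O-:5])[nH]c2ccccc12.C(NC)([CH2:6][Cl:3])=O>>[nH]1c2c(c([c:8]1[O:5][CH2:6]C(NC)=O)/N=N/C(=O)Nc1c(C)cccc1C)cccc2.[Cl-:3]`.

The forecaster pictured O5 attacking C6 from the back side in one step. It expected O5, C6 and Cl3 to line up roughly straight at the saddle point.

As drawn, O5 sits on C8, next to the ring nitrogen, and bears the negative charge. In the product, O5-C6 is a new bond and C6-Cl3 is lost, with chloride as the second product. The step is a halide displacement at carbon by an aryloxide.

The forecaster thought the amide carbonyl next to C6 would help by mixing its acceptor orbital with the breaking carbon-chlorine bond. The forecaster reasoned that charge on O5 would spread through the indole ring into the azo group and the acyl carbonyl. It judged that this stabilization would make O5 a weak and soft oxygen nucleophile. It expected this anion to give up much of its stabilization as charge gathered on O5. The electronic energy of the saddle point should then lie above the isolated molecules. It reasoned that joining two species into one would add a free energy cost from lost translational and rotational entropy. The forecaster concluded that these two costs would fix the free energy barrier.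

For the geometry, the forecaster reasoned that a stabilized anion and a not particularly good leaving group would give a modest driving force. It expected C6-Cl3 to be clearly stretched at the saddle point. It expected O5-C6 to be long there, judged against the ether of the product.

The neural network potential OrbMol v2 supplied energies and coordinates.

The measure is gas-phase free energy (low modes after Grimme, 1 atm and 298 K), from the isolated molecules, save where noted.

How high is the step? The calculation arrives at a barrier of 26.6 kcal/mol. The blind guess of 15.0 kcal/mol for the barrier lay 11.6 kcal/mol too low. The path began from one initial conformer.

For the step as a whole, the computed figure is a reaction energy of 32.5 kcal/mol, between the isolated, relaxed molecules of both sides. At this level and on this measure the step is uphill, so the guess of a modest driving force did not hold.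

Now the saddle point itself. Bond orders (Wiberg) and charges come from GFN2-xTB. The computed structure has O5-C6-Cl3 at 172° at the saddle point. Around C6 it carries a bond order of 0.40 for O5-C6 at the transition state and a bond order of 0.42 for C6-Cl3. Next to them stands a bond order of 1.39 for C8-O5. On the two partners, the substrate has given up charge at the transition state, and the chloroacetamide has taken up charge at the saddle point.

Turning to the lengths, the calculation finds C6-Cl3 measuring 1.80 Å at the path's start, and the saddle point has a C6-Cl3 distance of 2.35 Å in the transition structure. The guess of 2.22 Å for C6-Cl3 came out 0.13 Å too short.

The bond to oxygen shows O5-C6 measuring 1.91 Å at the saddle point against an O5-C6 distance of 1.43 Å at the end of the path. The blind guess of 1.92 Å for O5-C6 in the transition state was 0.01 Å too long. The potential stands in for ωB97M-V/def2-TZVPD.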